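Start with what sits on the reacting atoms. One reactant is `Cl[C:5]#[N+:2][O-:7]`: C5 carries a chlorine and is tied to N2 by a triple bond, and N2 carries O7, with the formal plus charge on N2 and the formal minus charge on O7. The other reactant is `c1coc([C:1]2=[CH:8]CCCC2)n1`, a six-membered carbon ring with one double bond, between C1 and C8. C1 carries an oxazole ring, joined through the ring carbon that stands between its oxygen and its nitrogen, and C1 has no hydrogen. C8 carries one hydrogen, and next to it lies a methylene group of the six-membered ring.

The product is `Cl[C:5]1=[N:2][O:7][C@:1]2(c3ncco3)CCCC[C@H:8]12`. Reading the two sides against each other, C5 is now bonded to C8 and O7 is now bonded to C1, so two bonds form, C5-C8 and O7-C1. The chlorine stays on C5, and the oxazole ring stays on C1, which now also bears O7. C5, N2, O7, C1 and C8 make up a new ring of five atoms, fused to the six-membered ring through C1 and C8. C8-C1 drops to a single bond, and the triple bond C5-N2 is drawn as a double bond on the product side. O7 stays bonded to N2 in the drawing. The step drawn here, read from left to right, is a 1,3-dipolar cycloaddition of a nitrile oxide to an alkene.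

The drawing ends there; the path between the two sides comes from the calculation. Unless the sentence names something else, read every energy as electronic energy at B3LYP-D3(BJ)/def2-SVP in the gas phase and every barrier as measured from the complex of the two partners. Bond orders are Wiberg bond orders in the IAO basis. For the two atom pairs that must join, C5 with C8 and O7 with C1, the calculation says that once 1% of the stretch of the path in which the bonds change lies behind, the electronic energy at B3LYP-D3(BJ)/def2-SVP in the gas phase has come to 7.1 kcal/mol above the complex of the two partners; C5-C8 measures 2.52 Å (bond order 0.07), O7-C1 measures 2.72 Å (0.04).

Where does the transition state lie? The transition state lies at 22% of the stretch of the path in which the bonds change. How high does it stand? The calculation gives a barrier of 10.8 kcal/mol at B3LYP-D3(BJ)/def2-SVP in the gas phase, in electronic energy, above the complex of the two partners. Beside it stands a barrier of 14.8 kcal/mol at ωB97M-V/def2-TZVP//B3LYP-D3(BJ)/def2-SVP in the gas phase, in electronic energy, above the complex of the two partners. How far have the two forming bonds come at that point? Early or late is judged here by the bond orders: on average the two forming bonds have come 21% of their way at the transition state (early under 40%, late over 60%), which makes it early; the place on the way, in per cent of the stretch, is a second measure.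

Along the path the bonds change in one stage. Do C5-C8 and O7-C1 change together or one after the other? Along the path O7-C1 lags behind C5-C8. On the carbon-carbon side, C5-C8 has made half of its change by 34% of the stretch of the path in which the bonds change; on the carbon-oxygen side, O7-C1 has made half of its change by 62% of that stretch.

The next place to look is again C5-C8 and O7-C1. Once 51% of the stretch of the path in which the bonds change lies behind, the electronic energy at B3LYP-D3(BJ)/def2-SVP in the gas phase has come to 1.9 kcal/mol below the complex of the two partners; C5-C8 measures 1.77 Å (bond order 0.76), O7-C1 measures 2.30 Å (0.37). The path goes on beyond the point at 51% of that stretch: the energy there is still 38.8 kcal/mol above the minimum at the product end of the path. The calculation finds a reaction energy of -40.7 kcal/mol at B3LYP-D3(BJ)/def2-SVP in the gas phase, in electronic energy, between the minima at the two ends of the path. With the geometries unchanged, a better level, ωB97M-V/def2-TZVP, gives this step a reaction energy of -52.1 kcal/mol.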